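Which bonds have to be made and broken, between which named atoms, in `[BH3-:8][NH3+:5].C[CH:9]=[O:4]>>[BH2:8][NH2:5].C[CH2:9][OH:4]`, and what barrier does the calculation give this step?

As drawn, from left to right, this step is a transfer of two hydrogens from an amine borane to a carbonyl group.

H5-O4 and H8-C9 are the two bonds to be made; H5-N5 and B8-H8 are the two to be broken. C9-O4 drops to a single bond.

On the left stand two separate molecules, each neutral overall. In the amine borane, B8 bears three hydrogens, H8 among them, and carries a formal negative charge. N5 also bears three hydrogens, H5 among them, and carries a formal positive charge. A single line joins B8 to N5. The carbonyl partner is acetaldehyde: beyond its double bond to O4, C9 bears a methyl group and one hydrogen, and O4 bears no hydrogen.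

The two hydrogens that travel start on neighbouring atoms, and the two atoms that receive them are neighbours as well. H8 passes from B8 to C9, and H5 passes from N5 to O4. All four bonds to these two hydrogens change in the same step.

On the right, the new bonds make ethanol: C9 now bears the former H8 and O4 bears the former H5 as a hydroxyl group. The other product keeps B8 and N5 joined, each of them now bearing two hydrogens, and its drawing shows neither formal charge.

On geometries from B3LYP-D3(BJ)/def2-SVP throughout: electronic energies in the gas phase, with barriers from the complex of the two partners. From the separated molecules this step's barrier at B3LYP/def2-SVP reads 3.4 kcal/mol; they first bind to a complex 10.2 kcal/mol below them, and from that complex the barriers here are counted. Keep basis-set superposition in mind: with a double-zeta basis, partners that sit close use each other's basis functions, so the complex and the saddle point both come out a few kcal/mol too low relative to the separated molecules. The barrier of this step: 13.6 kcal/mol at B3LYP/def2-SVP; 12.1 kcal/mol at B3LYP-D3(BJ)/def2-SVP; the move, -1.5 kcal/mol. In its class, 155 steps computed alike, the same change comes to -1.3 kcal/mol in the median and to between -2.3 kcal/mol and -0.7 kcal/mol in eight of ten: this step lies inside that span. For a next step of this class computed alike: add the class's median to the barrier at B3LYP/def2-SVP and allow for 1.0 kcal/mol: in eight of ten or more of these steps the sum lay that near the barrier at B3LYP-D3(BJ)/def2-SVP. This step's own sum, 12.3 kcal/mol, misses its barrier at B3LYP-D3(BJ)/def2-SVP by 0.2 kcal/mol: within the allowance; taken as it is, the barrier at B3LYP/def2-SVP misses that at B3LYP-D3(BJ)/def2-SVP by 1.5 kcal/mol; this step is one of the 155 steps counted.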